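`CC[C@H:2]1[CH2:8][CH:6]=[N:1]1`

The C8-C2 bond has to break, the C8-C6 bond rises to a double bond, the N1-C2 bond rises to a double bond, and the C6-N1 bond drops to a single bond, all in the same step: `CC[C@H:2]1[CH2:8][CH:6]=[N:1]1>>CC/[CH:2]=[N:1]\[CH:6]=[CH2:8]`. The reactant, `CC[C@H]1CC=N1`, is a four-membered ring of three carbons and one nitrogen, and its one double bond joins nitrogen to carbon inside the ring. With labels on the ring atoms it is `CC[C@H:2]1[CH2:8][CH:6]=[N:1]1`. Going round the ring, N1 is double-bonded to C6, C6 is bonded to C8, C8 is bonded to C2, and C2 closes the ring on N1. N1 carries no hydrogen and C6 carries one. C8 is a methylene carbon with two hydrogens. C2 carries one hydrogen and an ethyl group, the sole substituent on the ring, and it is the stereocentre of the reactant. C2 is therefore the saturated ring carbon on nitrogen, and C8 is the saturated ring carbon next to C6.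

The product, `C=C/N=C\CC`, is an open chain, labelled `CC/[CH:2]=[N:1]\[CH:6]=[CH2:8]`. Its atoms run in the sequence C8, C6, N1, C2, and the ethyl group then ends the chain. C8 is now a terminal methylene end, double-bonded to C6. C6 still carries its one hydrogen and is singly bonded to N1. N1 is double-bonded to C2, which keeps both its hydrogen and the ethyl group. The two double bonds of the product therefore stand on either side of the C6-N1 single bond, with nitrogen inside the chain. The stereocentre of the reactant is gone in the product. The product is drawn in the (Z) form: across the double bond between N1 and C2, the ethyl group and C6 stand on the same side. Each carbon has the same number of hydrogens in both structures.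

This reaction's class has a card, which rests on 44 reactions of our own computing; each is, as drawn, a four-electron ring opening of a 1-azetine, and has a path that joins its two ends; all of them are computed here along the path that forms the new carbon-nitrogen double bond in the (Z) form, and start from a 1-azetine with a group at position 4, the saturated carbon on nitrogen. A barrier counts from the minimum at the reactant end of the path; all energies are electronic, at ωB97M-V/def2-TZVP//B3LYP-D3(BJ)/def2-SVP in the gas phase. From 35.7 kcal/mol to 42.9 kcal/mol run the middle eight tenths of the card's barriers; the median of all is 39.2 kcal/mol. How far such an estimate carries, the members show: left out in turn and given the median of the others, they are missed by 1.9 kcal/mol on the mean; for 68% of them the estimate lies within two kcal/mol. The card's estimate for this reaction, made without it, comes to 39.2 kcal/mol. Calculated, the barrier is 40.0 kcal/mol. This barrier lies inside the span in which eight of ten of the card's barriers lie. At 0.8 kcal/mol too low, the estimate's miss is smaller than the card's mean error of 1.9 kcal/mol. At the saddle point, C8-C2 measures 2.13 Å to 2.17 Å in eight of ten of the card's reactions, 2.16 Å by the card's estimate and 2.16 Å in the calculation. As judged by how far its bonds have changed, the saddle point is central.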